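Groups on and next to the reacting atoms come straight off the drawing: `O=c1o[cH:3][cH:6][cH:7][cH:9]1.CO/[CH:8]=[CH:4]/C=O>>CO[C@H:8]1[C@H:3]2OC(=O)[C@H:9]([CH:7]=[CH:6]2)[C@@H:4]1C=O`. The step drawn here, read from left to right, is a Diels-Alder reaction of a 2-pyrone with an alkene. On the pyrone, C3 carries the ring oxygen and C9 sits next to the ring carbonyl carbon, and each of these two diene ends has one hydrogen. On the alkene, C8 carries a methoxy group and C4 a formyl group, drawn trans across C4-C8. The pyrone ring runs C3, C6, C7, C9, then the carbonyl carbon and the ring oxygen. Two bonds form. C9-C4 forms between the carbonyl-side diene end and the formyl-bearing carbon, and C3-C8 forms between the oxygen-side diene end and the methoxy-bearing carbon. C6-C3 drops to a single bond, C9-C7 drops to a single bond, C4-C8 drops to a single bond, and C7-C6 rises to a double bond. The product is a bicycle: a new six-membered carbon ring C3, C6, C7, C9, C4, C8, spanned between C3 and C9 by the oxygen and carbonyl carbon of the old pyrone ring. C3, C9, C4 and C8 are now saturated stereocentres, each bearing one hydrogen. Both barriers are electronic energies in the gas phase, counted from the separated molecules, on geometries from B3LYP-D3(BJ)/def2-SVP. This step's barrier reads 24.3 kcal/mol at M06-2X/def2-TZVP and 24.5 kcal/mol at ωB97M-V/def2-TZVP, a move by +0.2 kcal/mol. Its class, 180 steps computed alike, has a median of +0.1 kcal/mol for that change, with eight of ten from -0.3 kcal/mol to +0.4 kcal/mol: this step lies inside that span. The class's median move is small, +0.1 kcal/mol, so it is the allowance that counts; take the barrier at M06-2X/def2-TZVP of a next step computed alike and add the median of its class; the barrier at ωB97M-V/def2-TZVP should lie within 0.4 kcal/mol of that: the sum lay that near in eight of ten or more of the steps counted. On this step itself the barrier at M06-2X/def2-TZVP lies 0.2 kcal/mol from the one at ωB97M-V/def2-TZVP; the median added brings it to 24.4 kcal/mol, 0.1 kcal/mol away: within the allowance. This step does not belong to the 180 steps counted.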